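`C[CH:9]([N:1]=[O:5])[C:6](N)=O`

Let us put the bonds on the board. C6-N1 forms and C9-C6 breaks. That is the bookkeeping for `C[CH:9]([N:1]=[O:5])[C:6](N)=O>>C/[CH:9]=[N+:1](/[O-:5])[C:6](N)=O`. In the reactant `C[CH:9]([N:1]=[O:5])[C:6](N)=O`, C9 carries a methyl group, the nitroso group through N1, and the amide carbon C6. In the product `C/[CH:9]=[N+:1](/[O-:5])[C:6](N)=O`, the amide carbon C6 sits on N1. The carbamoyl group has walked from one atom to its neighbour.

Now the two bonds that stay but are redrawn. C9-N1 rises to a double bond. N1-O5 drops to a single bond. In the product drawing N1 bears a formal positive charge and O5 a formal negative one.

What does the saddle point look like? C6 has to be in touch with the atom it leaves and the atom it joins, and those two atoms are bonded to each other. So C9, N1 and C6 make a three-membered ring of reacting atoms at the transition state, and O5 stands outside that ring, at the other end of its bond to N1.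

We have one set of optimised structures: the saddle point and the minima on its two sides. Before any energy goes on the board, the convention: the level is B3LYP-D3(BJ)/def2-SVP in the gas phase and the energies are given in electronic energy, unless something else is named; a barrier is counted from the minimum at the reactant end of the path.

How high is the barrier for this shift? For the geometry's own level we write down a 45.8 kcal/mol barrier in electronic energy above the minimum at the reactant end of the path at B3LYP-D3(BJ)/def2-SVP in the gas phase. And where does the product minimum lie? The same structures yield a reaction energy in electronic energy between the minima at the two ends of the path at B3LYP-D3(BJ)/def2-SVP in the gas phase that comes to -8.8 kcal/mol.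

What do the other levels say about these same stationary points, each taken as a single point? We begin with the closest relative by name, which gives a 45.7 kcal/mol barrier in electronic energy above the minimum at the reactant end of the path at B3LYP/def2-SVP//B3LYP-D3(BJ)/def2-SVP in the gas phase. Set against the starting level, in electronic energy in the gas phase, the change from B3LYP-D3(BJ)/def2-SVP to B3LYP/def2-SVP//B3LYP-D3(BJ)/def2-SVP moves the barrier, counted from the minimum at the reactant end of the path, by 0.0 kcal/mol, which counts as about the same. For the two ends of the path we find a reaction energy in electronic energy between the minima at the two ends of the path at B3LYP/def2-SVP//B3LYP-D3(BJ)/def2-SVP in the gas phase that comes to -9.1 kcal/mol.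

Next on the board comes M06-2X/def2-TZVP, and we obtain a 49.5 kcal/mol barrier in electronic energy above the minimum at the reactant end of the path at M06-2X/def2-TZVP//B3LYP-D3(BJ)/def2-SVP in the gas phase. As for the shift, in electronic energy in the gas phase, the change from B3LYP-D3(BJ)/def2-SVP to M06-2X/def2-TZVP//B3LYP-D3(BJ)/def2-SVP raises the barrier, counted from the minimum at the reactant end of the path, by 3.7 kcal/mol. Alongside it stands a reaction energy in electronic energy between the minima at the two ends of the path at M06-2X/def2-TZVP//B3LYP-D3(BJ)/def2-SVP in the gas phase that comes to -5.3 kcal/mol.

Then we turn to ωB97M-V/def2-TZVP, where the single points deliver a 50.4 kcal/mol barrier in electronic energy above the minimum at the reactant end of the path at ωB97M-V/def2-TZVP//B3LYP-D3(BJ)/def2-SVP in the gas phase. The two minima give a reaction energy in electronic energy between the minima at the two ends of the path at ωB97M-V/def2-TZVP//B3LYP-D3(BJ)/def2-SVP in the gas phase that comes to -3.1 kcal/mol. For the shift of this entry, in electronic energy in the gas phase, the change from B3LYP-D3(BJ)/def2-SVP to ωB97M-V/def2-TZVP//B3LYP-D3(BJ)/def2-SVP raises the barrier, counted from the minimum at the reactant end of the path, by 4.6 kcal/mol.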